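`CC(C)C[C:5]1([N+:8](=[O:7])[O-:3])CC[CH2:9]1`

Two groups sit on C5 of the reactant beyond its ring bonds: an isobutyl chain, attached through its methylene carbon, and a nitro group, attached through N8. Next to C5 in the ring stands C9, a methylene carbon, and H9 is one of its two hydrogens. The reaction as drawn is `CC(C)C[C:5]1([N+:8](=[O:7])[O-:3])CC[CH2:9]1>>CC(C)C[C:5]1=[CH:9]CC1.[N:8](=[O:7])[OH:3]`. The step drawn here, read from left to right, is a five-centre loss of nitrous acid from a nitroalkane. The reactant, `CC(C)C[C:5]1([N+:8](=[O:7])[O-:3])CC[CH2:9]1`, is built on a cyclobutane, a ring of four carbons. C5 carries no hydrogen, and C5 and C9 each have a further ring methylene as a neighbour. In the nitro group N8 bears a formal positive charge, with a double bond to O7 and a single bond to O3, and O3 bears a formal negative charge. The product side holds two neutral molecules. One, `CC(C)C[C:5]1=[CH:9]CC1`, is a cyclobutene with the isobutyl chain on C5 and one hydrogen on C9. The other, `[O:7]=[N:8][OH:3]`, is nitrous acid, in which O3 bears the former H9. The new bond is H9-O3, as H9 passes from C9 to O3. The bonds that are gone are H9-C9 and C5-N8. C9-C5 rises to a double bond. The energies are electronic, in the gas phase; by reaction energy is meant the difference between the separate, relaxed molecules of the two sides; the two levels differ in how the energy is computed, not in the structures: the geometries are those of B3LYP-D3(BJ)/def2-SVP. From B3LYP-D3(BJ)/def2-SVP to ωB97M-V/def2-TZVP this step's reaction energy goes from 31.1 kcal/mol to 25.8 kcal/mol; the shift is -5.3 kcal/mol. Within the class, over 94 counted steps, the same change of level shifts the reaction energy by -5.3 kcal/mol in the median, by -6.1 kcal/mol to -4.4 kcal/mol in eight of ten; among those counted, this step lies inside that span. With a further step of this class in hand, take 5.3 kcal/mol off the value at B3LYP-D3(BJ)/def2-SVP, and the result estimates that step's reaction energy at ωB97M-V/def2-TZVP, with a margin of 0.9 kcal/mol, as far as that span reaches from the median; the margin is on the shift between the two levels alone, not on how accurate either level is. Worked on this step, 31.1 kcal/mol less 5.3 kcal/mol makes 25.8 kcal/mol: the value at ωB97M-V/def2-TZVP, to the tenth; without the median shift the two values lie 5.3 kcal/mol apart.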